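`CC(C)[S:6][O:3][CH2:5][C:8]#[C:4]C1CC1`

Five atoms make up the ring in which the bonds change: C4, C8, C5, O3 and S6. The reaction as drawn is `CC(C)[S:6][O:3][CH2:5][C:8]#[C:4]C1CC1>>CC(C)[S@:6](=[O:3])[C:4](C1CC1)=[C:8]=[CH2:5]`. As drawn, from left to right, this step is a [2,3]-sigmatropic rearrangement of a propargylic sulfenate to an allenyl sulfoxide.

Start by reading the left side along the chain. S6 carries the isopropyl group and is joined to O3. O3 is joined to the methylene carbon C5, and C5 is joined to C8. C8 is tied to C4 by a triple bond, and C4 carries the cyclopropyl ring. The two ends of this chain, S6 and C4, are not bonded to each other on the left.

Now the right side. S6 keeps its isopropyl group and keeps O3, and it is joined to C4 as well. C5 has lost O3 and is now a terminal methylene carbon. C4, C8 and C5 form the allenyl unit, with C8 in the middle, and C4 still carries the cyclopropyl ring.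

That gives the bench chemist's list of changes. C4-S6 forms and C5-O3 breaks: one bond made, one bond lost. Three more bonds in the ring change as drawn. C8-C5 rises to a double bond, O3-S6 rises to a double bond, and C4-C8 goes from triple to double. The isopropyl group and the cyclopropyl ring stand outside the ring of five.

Two conventions apply from here on. For the energies, here the level is B3LYP-D3(BJ)/def2-SVP in the gas phase, energies are told in electronic energy and a barrier is measured from the minimum at the reactant end of the path, save where something else is named. For the bonds, the bond orders are of Wiberg's kind, in the IAO basis. The path runs in one stage.

The atoms to watch are C4 and S6 on one side of the ring, C5 and O3 on the other: at 25% of the stretch of the path in which the bonds change, the electronic energy at B3LYP-D3(BJ)/def2-SVP in the gas phase is 16.8 kcal/mol above the minimum at the reactant end of the path, with C4-S6 at 2.53 Å (bond order 0.17), C5-O3 at 1.63 Å (0.75).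

Where does the transition state lie? The transition state comes at 45% of the stretch of the path in which the bonds change.

And how far have the bond changes come there? Judged by how far the bond changes have come at the transition state, 53% on average (under 40% early, over 60% late), the transition state is central; the per cent of the stretch says where it lies on the way, which is another measure.

How high does the transition state stand? It has a barrier of 22.5 kcal/mol above the minimum at the reactant end of the path, in electronic energy at B3LYP-D3(BJ)/def2-SVP in the gas phase. Beside it stands a barrier of 23.9 kcal/mol above the minimum at the reactant end of the path, in electronic energy at ωB97M-V/def2-TZVP//B3LYP-D3(BJ)/def2-SVP in the gas phase.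

How do C4-S6 and C5-O3 stand beyond the transition state? At 98% of the stretch of the path in which the bonds change, the electronic energy at B3LYP-D3(BJ)/def2-SVP in the gas phase is 12.2 kcal/mol above the minimum at the reactant end of the path, with C4-S6 at 1.91 Å (bond order 0.74), C5-O3 at 2.88 Å (0.04).

The point at 98% of that stretch is not the path's end: its energy stands 3.1 kcal/mol above the minimum at the product end of the path. The calculation gives a reaction energy of 9.1 kcal/mol between the minima at the two ends of the path, in electronic energy at B3LYP-D3(BJ)/def2-SVP in the gas phase. Oxidised sulfur needs a larger basis than def2-SVP. With the geometries unchanged, a better level, ωB97M-V/def2-TZVP, gives this step a reaction energy of +1.3 kcal/mol. By experiment this kind of rearrangement runs downhill, even where a calculation makes it uphill: in solution, propargylic sulfenates as a rule turn wholly into the allenyl sulfoxides.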